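The reaction `[NH:3]=[CH2:4].C[C:6]1=C[C:5]1(O)[OH:9]>>C/[C:6](=C/[C:5](O)=[O:9])[CH2:4][NH2:3]` has two bonds to make, C4-C6 and N3-H9, and two to break, C5-C6 and O9-H9. Its class: steps of two public data sets, computed anew, in which bonds between the same elements form, break and change their order in the same pattern.

What are the two molecules? One is methanimine: N3 and C4 are joined by a double bond, N3 carries one hydrogen, C4 carries two, and there is nothing else in the molecule. The other is a cyclopropene, a three-membered carbon ring made of C5, C6 and an unlabelled carbon. Neither molecule carries a formal charge.

What sits at the reacting atoms of the ring? C6 carries a methyl group and a double bond to the unlabelled ring carbon, which has one hydrogen. C5 is the saturated ring atom and carries two hydroxyl groups. The oxygen of one of them is O9, with H9 on it; the other hydroxyl group has no label and takes no part in the bond changes.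

Which atoms take part? The changes fall on N3, C4, C6, C5, O9 and H9. At the saddle point these reacting atoms form a ring of six atoms.

What happens to each bond? C4, the carbon end of the imine, is joined to C6 in the new bond C4-C6. C5-C6 breaks, which opens the three-membered ring. O9-H9 breaks, and the former H9 stands on N3 in the new bond N3-H9. C5-O9 rises to a double bond, and C4-N3 drops to a single bond.

What is new in the product? It is an open-chain carboxylic acid with C5 as its acid carbon. C6 now bears C4, a methylene carbon with the amino group N3 on it, beside its methyl group and the double bond it had in the ring.

Gas phase, electronic energies, barriers from the separated molecules; the geometries come from B3LYP-D3(BJ)/def2-SVP. This step's barrier is 21.8 kcal/mol at M06-2X/def2-TZVP and 20.9 kcal/mol at ωB97M-V/def2-TZVP: it moves by -0.9 kcal/mol. The 130 steps of its class computed alike show +0.6 kcal/mol in the median for that change, eight of ten between -0.6 kcal/mol and +1.4 kcal/mol: this step lies under the lower end of that span. What to allow for on a next step of this class computed alike: 1.2 kcal/mol around the barrier at M06-2X/def2-TZVP with the class's median added, as in eight of ten or more of these steps. On this step itself 21.8 kcal/mol with the median added gives 22.4 kcal/mol, 1.5 kcal/mol from the 20.9 kcal/mol at ωB97M-V/def2-TZVP: outside that allowance; with nothing added the two barriers lie 0.9 kcal/mol apart; this step is one of the 130 steps counted.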